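`CC[C:6]#[N+:4][O-:5].C[C:7]([N+](=O)[O-])=[CH2:3]`

The reacting atoms form a ring of five atoms at the transition state: C6, N4 and O5 from one partner, C3 and C7 from the other. The reaction as drawn: `CC[C:6]#[N+:4][O-:5].C[C:7]([N+](=O)[O-])=[CH2:3]>>CC[C:6]1=[N:4][O:5][CH2:3][C@@:7]1(C)[N+](=O)[O-]`. The step drawn here, read from left to right, is a 1,3-dipolar cycloaddition of a nitrile oxide to an alkene.

Structures, then. In `CC[C:6]#[N+:4][O-:5]`, C6 carries the ethyl group and is drawn with a triple bond to N4. N4 has the positive formal charge, and O5, bonded to N4, has the negative one. In `C[C:7]([N+](=O)[O-])=[CH2:3]`, C7 carries the methyl group and the nitro group and is double-bonded to the methylene end, C3. Reading the drawing, two bonds form: C6-C7 and O5-C3. C7-C3 drops to a single bond. C6-N4 is drawn triple on the left and double on the right. Around the ring, C6-N4, N4-O5 and C7-C3 are the old links, and O5-C3 and C6-C7 are the new ones. Nothing leaves: every atom of both partners stands in `CC[C:6]1=[N:4][O:5][CH2:3][C@@:7]1(C)[N+](=O)[O-]`, and C7 keeps its methyl and nitro groups.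

Three things are open for me: where the saddle point lies, how high it is, and how the two new bonds share out the work.

Conventions come next. For all that follows, the level is B3LYP-D3(BJ)/def2-SVP in the gas phase, the energies are given in electronic energy and a barrier is counted from the complex of the two partners, unless something else is named. Bond orders are Wiberg bond orders in the IAO basis and charges are IAO charges.

Where on the path does the transition state lie? 40% of the stretch of the path in which the bonds change lies before the transition state. And by bond order, how far along is it? The two forming bonds have made 31% of their change in bond order at the transition state, on average: by that measure (under 40% early, over 60% late) it is early; where it lies on the way, in per cent of the stretch, is another measure.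

How high is the saddle point? The climb comes out as a barrier of 16.5 kcal/mol above the complex of the two partners, in electronic energy at B3LYP-D3(BJ)/def2-SVP in the gas phase. Right beside it stands a barrier of 18.5 kcal/mol above the complex of the two partners, in electronic energy at ωB97M-V/def2-TZVP//B3LYP-D3(BJ)/def2-SVP in the gas phase.

Do C6-C7 and O5-C3 change one after the other, or as a pair? Along the path O5-C3 and C6-C7 change together. The path runs in one stage.

Now the atoms to watch are C6 with C7 and O5 with C3, the two pairs in the new bonds. At 51% of the stretch of the path in which the bonds change, the electronic energy at B3LYP-D3(BJ)/def2-SVP in the gas phase is 15.0 kcal/mol above the complex of the two partners, with C6-C7 at 2.13 Å (bond order 0.41), O5-C3 at 2.02 Å (0.45). Stay with C6-C7 and O5-C3. At 98% of that stretch the energy is -23.7 kcal/mol, with C6-C7 at 1.62 Å (bond order 0.90), O5-C3 at 1.54 Å (0.88). One caution: the point at 98% of that stretch is not the path's end: its energy stands 6.3 kcal/mol above the minimum at the product end of the path. For the whole step the calculation has a reaction energy that comes to -30.0 kcal/mol between the minima at the two ends of the path, in electronic energy at B3LYP-D3(BJ)/def2-SVP in the gas phase. With the geometries unchanged, a better level, ωB97M-V/def2-TZVP, gives this step a reaction energy of -37.8 kcal/mol.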